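`COc1cccc([CH2:1][CH2:8][O:4][C:3](SC)=[S:2])c1`

In the reactant, C1 carries an aryl ring with a methoxy group and also the hydrogen H1. Its neighbour C8 is a methylene carbon bonded to O4, and O4 leads on to C3, which bears the doubly bonded sulfur S2 and a methylthio group. The reaction as drawn is `COc1cccc([CH2:1][CH2:8][O:4][C:3](SC)=[S:2])c1>>COc1cccc([CH:1]=[CH2:8])c1.CS[C:3](=[O:4])[SH:2]`. As drawn, from left to right, this step is a Chugaev elimination. In the drawing, H1-S2 forms, and H1-C1 and C8-O4 break. C1-C8 rises to a double bond, O4-C3 rises to a double bond, and C3-S2 drops to a single bond. C1, C8, O4, C3, S2 and H1 form a ring of six atoms at the transition state.

From these structures the forecaster reasoned that the path would pass through a single transition state in one continuous stage. A hidden intermediate would not be expected. The forecaster reasoned that forming H1-S2 would compensate part of the weakening of H1-C1 as long as C8-O4 retained much of its strength. The forecaster concluded that H1-C1 would change before C8-O4. The transition state was expected to be central, with the ring well formed and C8-O4 stretched but not broken. The forecaster reasoned that the aryl ring on C1 and the stabilised leaving fragment should trim the barrier slightly.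

The setting, unless another is named: electronic energy, B3LYP-D3(BJ)/def2-SVP, the gas phase, with a barrier measured from the minimum at the reactant end of the path. The bond orders are of Wiberg's kind, in the IAO basis. The bonds to watch are H1-S2, H1-C1 and C8-O4: at 2% of the stretch of the path in which the bonds change, the electronic energy at B3LYP-D3(BJ)/def2-SVP in the gas phase is 19.0 kcal/mol above the minimum at the reactant end of the path, with H1-S2 at 2.23 Å (bond order 0.05), H1-C1 at 1.10 Å (0.87), C8-O4 at 1.53 Å (0.85).

Where does the transition state lie? The transition state lies at 52% of the stretch of the path in which the bonds change. As for H1-S2, H1-C1 and C8-O4, at 52% of the stretch of the path in which the bonds change, the electronic energy at B3LYP-D3(BJ)/def2-SVP in the gas phase is 37.8 kcal/mol above the minimum at the reactant end of the path, with H1-S2 at 1.78 Å (bond order 0.35), H1-C1 at 1.26 Å (0.54), C8-O4 at 2.00 Å (0.36). On the place of the saddle point, the blind forecast that the transition state would be central holds: early or late is judged here by the bond orders: on average the three forming and breaking bonds have come 46% of their way at the transition state (early under 40%, late over 60%), which makes it central; the place on the way, in per cent of the stretch, is a second measure. For the height of this saddle point, the calculation gives a barrier of 43.6 kcal/mol in electronic energy above the minimum at the reactant end of the path at ωB97M-V/def2-TZVP//B3LYP-D3(BJ)/def2-SVP in the gas phase. The path itself has a barrier of 37.8 kcal/mol in electronic energy above the minimum at the reactant end of the path at B3LYP-D3(BJ)/def2-SVP in the gas phase. The blind forecast of 36.0 kcal/mol for the barrier in electronic energy above the minimum at the reactant end of the path at B3LYP-D3(BJ)/def2-SVP in the gas phase was 1.8 kcal/mol too low, which counts as a hit.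

Do the three bonds change together or one after the other? C8-O4 has made half of its change by 46% of the stretch of the path in which the bonds change; H1-C1 has made half of its change by 55% of that stretch; H1-S2 has made half of its change by 57% of that stretch. At the saddle point, C8-O4 is further along than H1-C1 at the transition state, and C8-O4 is further along than H1-S2 at the transition state. On the sequence, the blind forecast that H1-C1 would change before C8-O4 along the path has the numbers leaning against it: they put C8-O4 ahead, though not by enough on every measure for a firm call. The forecast that the path would run in one stage holds: the path has a single stage.

Beyond the saddle point, H1-S2 and C8-O4 are the bonds to read: at 73% of the stretch of the path in which the bonds change, the electronic energy at B3LYP-D3(BJ)/def2-SVP in the gas phase is 27.1 kcal/mol above the minimum at the reactant end of the path, with H1-S2 at 1.38 Å (bond order 0.83), H1-C1 at 1.73 Å (0.11), C8-O4 at 2.14 Å (0.11). The point at 73% of that stretch is not the path's end: its energy stands 23.4 kcal/mol above the minimum at the product end of the path. The calculation gives a reaction energy that comes to 3.7 kcal/mol in electronic energy between the minima at the two ends of the path at B3LYP-D3(BJ)/def2-SVP in the gas phase.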